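`CC[CH:3]=[N+:2]=[N-:4].C[C:5]1=[CH:7]C1`

Two bonds have to be made here, C3-C7 and N4-C5, and nothing in the drawn structures has to be broken outright. The partners are `CC[CH:3]=[N+:2]=[N-:4]`, a diazo compound with an ethyl group on C3, and `C[C:5]1=[CH:7]C1`, a three-membered carbon ring whose double bond joins C5 and C7. C5 carries a methyl group and C7 carries a hydrogen. The product is `CC[C@H:3]1[N:2]=[N:4][C@@:5]2(C)C[C@@H:7]12`.

Reading the drawings is simple enough. C3 is joined to N2, and N2 is joined to N4. That chain of three atoms meets the two alkene carbons, and the reacting atoms form a ring of five atoms at the transition state. In the product that ring is kept, and it shares the C7-C5 edge with the three-membered ring. C7-C5 drops to a single bond. C3-N2 drops to a single bond as well. Three stereocentres appear in the product, at C3, C5 and C7.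

What the drawings leave open is what I want to know as somebody who makes such compounds. Where on the path does the top of the hill lie? How long are the two new bonds there? How high is the hill? Does the path stop anywhere on the way? And where does the energy end up once the ring is closed?

Two conventions are needed for what comes next. For the energies, energies are given in electronic energy at B3LYP-D3(BJ)/def2-SVP in the gas phase, unless something else is named, and a barrier is counted from the complex of the two partners. For the bonds, by bond order is meant the Wiberg bond order in the IAO basis.

On the question of a stop along the way, the path has a single stage.

Now to the top of the hill, where the things to look at are the gap from C3 to C7 and the gap from N4 to C5. The computed path shows that at 28% of the stretch of the path in which the bonds change the electronic energy at B3LYP-D3(BJ)/def2-SVP in the gas phase is 10.6 kcal/mol above the complex of the two partners, with C3-C7 at 2.31 Å (bond order 0.27), N4-C5 at 2.42 Å (0.21). This point is the saddle point itself: the transition state comes at 28% of the stretch of the path in which the bonds change. As to its position, judged by how far the bond changes have come, the transition state is early.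

The height deserves a second opinion. The geometry's own method yields a 10.6 kcal/mol barrier in electronic energy above the complex of the two partners at B3LYP-D3(BJ)/def2-SVP in the gas phase. A single-point energy on the same structure comes out as a 12.8 kcal/mol barrier in electronic energy above the complex of the two partners at ωB97M-V/def2-TZVP//B3LYP-D3(BJ)/def2-SVP in the gas phase.

Beyond the saddle point the question is when each new bond reaches the middle of its change. For the carbon-carbon bond, C3-C7 is half changed at 42% of the stretch of the path in which the bonds change. For the nitrogen-carbon bond, N4-C5 is half changed at 52% of that stretch.

What remains is the product end. There the same two distances are worth reading again, now as bonds of the bicyclic product, along with the energy of the closed ring. In the calculation, at 100% of the stretch of the path in which the bonds change the electronic energy at B3LYP-D3(BJ)/def2-SVP in the gas phase is 47.7 kcal/mol below the complex of the two partners, with C3-C7 at 1.56 Å (bond order 0.97), N4-C5 at 1.61 Å (0.91).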